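The forecaster thought of a hydrogen on boron and a hydrogen on nitrogen, both bound for an aldehyde. I put the step down: `COC[NH2+:5][BH3-:6].C[C@@H](C(F)(F)F)[CH:8]=[O:7]>>COC[NH:5][BH2:6].C[C@@H](C(F)(F)F)[CH2:8][OH:7]`. The step drawn here, read from left to right, is a transfer of two hydrogens from an amine borane to a carbonyl group. Partner A is `[BH3-:6][NH2+:5]COC`, which bears H6, H5, N5 and B6, and partner B is `C[C@H]([CH:8]=[O:7])C(F)(F)F`, which bears O7 and C8.

I read the structures before anything else. In partner A, N5 carries a positive formal charge and B6 a negative one. N5 and B6 are bonded to each other. B6 bears three hydrogens, H6 among them. N5 bears two, H5 among them, and also the methoxymethyl group. In partner B, C8 is doubly bound to O7. The carbon next to C8 bears a methyl group and the trifluoromethyl group.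

Now the bookkeeping. Two bonds must break: H5-N5 and B6-H6. Two bonds must form: H5-O7 and H6-C8. C8-O7 drops to a single bond. That much I can read off the drawing.

Now the forecaster's reasoning. The forecaster reasoned that the move of H6 onto C8 would be the harder part. It argued that B6-H6 would have to stretch and that C8 would have to pyramidalise. H5 was thought to hop along a short line from N5 to O7 with little displacement. The forecaster expected B6-H6 to stretch appreciably at the transition state. It expected H5-N5 to lengthen only slightly.

The substituents came into it as well. The forecaster argued that the trifluoromethyl group would make C8 more electrophilic and lower the cost of the attack. It reasoned that the methoxymethyl group would make the proton on N5 more acidic. The forecaster concluded that the barrier would sit somewhat below that of a plain amine borane with a simple aldehyde. It expected the reorganisation of the boron-hydrogen bond to keep a real cost all the same.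

One question remained for the forecaster: the look of the transition state. The forecaster pictured H6 about midway there, with H5 trailing. It concluded that the transition state would be central overall.

I keep four items in mind: the barrier, two lengths, and that look. I take them one at a time, and I commit to each before I move on.

The height comes first. Unless the sentence names something else, read every energy as electronic energy at ωB97M-V/def2-TZVP on geometries from B3LYP-D3(BJ)/def2-SVP in the gas phase and every barrier as measured from the complex of the two partners. The calculation gives a barrier of 12.2 kcal/mol in electronic energy above the complex of the two partners at ωB97M-V/def2-TZVP//B3LYP-D3(BJ)/def2-SVP in the gas phase. The blind forecast of 18.0 kcal/mol for the barrier in electronic energy above the complex of the two partners at ωB97M-V/def2-TZVP//B3LYP-D3(BJ)/def2-SVP in the gas phase lies 5.8 kcal/mol over the calculated value.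

Where does the path end? The other end carries a reaction energy that comes to -25.2 kcal/mol in electronic energy between the minima at the two ends of the path at ωB97M-V/def2-TZVP//B3LYP-D3(BJ)/def2-SVP in the gas phase. Does anything sit between the two ends? The path has a single stage.

Now the geometry, and I start at nitrogen. The computed structures have H5-N5 at 1.03 Å at the reactant end of the path and H5-N5 at 1.12 Å at the transition state. The forecast of 1.12 Å for H5-N5 is exactly the calculated value and counts as a hit.

Boron is my next stop. Here the calculation has B6-H6 at 1.23 Å at the reactant end of the path and B6-H6 at 1.38 Å at the transition state. The forecast of 1.38 Å for B6-H6 is exactly the calculated value and counts as a hit.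

What about the bonds that are forming? The transition state has H5-O7 at 1.41 Å and H6-C8 at 1.37 Å. The product end of the path has H5-O7 at 0.98 Å at the product end of the path and H6-C8 at 1.11 Å.

Lengths alone leave me short of a full view, so I bring in electrons. By bond order is meant the Wiberg bond order in the IAO basis, by charge the IAO charge, at B3LYP-D3(BJ)/def2-SVP. Partner A has given up 0.30 e of charge at the transition state, and partner B has taken up 0.30 e of charge at the transition state. I look at boron: the calculation has a charge of -0.36 e on B6 at the reactant end of the path and a charge of -0.16 e on B6 at the transition state. I look at oxygen too, and there I find a charge of -0.39 e on O7 at the reactant end of the path and a charge of -0.55 e on O7 at the transition state.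

What do the frontier orbitals say? The gap from the HOMO of partner B to the LUMO of partner A at B3LYP-D3(BJ)/def2-SVP, 8.0 eV, is larger than the gap from the HOMO of partner A to the LUMO of partner B at B3LYP-D3(BJ)/def2-SVP, 6.1 eV.

What does it cost to bend the two partners into shape? The electronic distortion energy of partner B at B3LYP-D3(BJ)/def2-SVP in the gas phase, 16.4 kcal/mol, is smaller than that of partner A, 19.0 kcal/mol. Set against that cost is an electronic interaction energy of -41.9 kcal/mol between the two distorted partners at the transition state at B3LYP-D3(BJ)/def2-SVP in the gas phase.

Now the bond orders at the transition state. The bond order of H5-N5 at the transition state, 0.63, is larger than that of B6-H6, 0.50. The bond order of H5-O7 at the transition state, 0.26, is smaller than that of H6-C8, 0.44. Between the heavy atoms the calculation has a C8-O7 bond order of 1.39 at the transition state and a B6-N5 bond order of 0.90.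

One last question: how far has each bond come? H5-N5 has covered 25% of the way to its product bond order, and B6-H6 has covered 48% of the way to its product bond order. H5-O7 has covered 28% of the way to its product bond order, and H6-C8 has covered 47% of the way to its product bond order. B6-H6 and H6-C8 are about equally far along at the transition state. On average the four forming and breaking bonds stand at 37% of their change in bond order at the transition state. The blind forecast that the transition state would be central does not hold: the transition state is early.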